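Can you take me through this step, from which bonds change to what I should allow for on its barrier?

Here is the step as drawn: `FC(F)c1cc[n:2][c:1]([N:8]=[N+:7]=[N-:5])c1>>FC(F)c1cc[n:2]2[n:5][n:7][n:8][c:1]2c1`. The step drawn here, read from left to right, is an azide-tetrazole ring closure.

Start with what sits on the reacting atoms. N2 is the ring nitrogen of a pyridine and carries no substituent. C1 is its ring neighbour, and C1 bears the azide group, attached through N8. Along that chain the atoms run N8, N7, N5: N7 carries the formal positive charge, N5 the formal negative charge, and each end nitrogen is drawn with a double bond to N7. The one other substituent is a difluoromethyl group, whose carbon bears two fluorines and one hydrogen. It stands on a ring carbon two bonds from C1 and three bonds from N2, and the remaining three ring carbons each bear a hydrogen.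

N2 and N5 are unbonded in the reactant, and the path between them through C1, N8 and N7 is four bonds long. One new bond is needed: N2-N5 forms. In the same step C1-N8, drawn single in the reactant, gains double-bond character. No bond is drawn as broken. The product has a new five-membered tetrazole ring made of N2, N5, N7, N8 and C1, fused to the six-membered ring through C1 and N2. N2 now bears three ring bonds, and the formal charges of the azide group are gone as drawn.

Electronic energies in the gas phase, barriers from the reactant at its lowest located minimum; both levels on geometries from B3LYP-D3(BJ)/def2-SVP. From B3LYP-D3(BJ)/def2-SVP to B3LYP-D3(BJ)/def2-TZVP this step's barrier goes from 21.3 kcal/mol to 20.5 kcal/mol: by -0.8 kcal/mol. Over 355 steps of the class, computed alike, that change has a median of -0.1 kcal/mol; its middle eight tenths run from -0.5 kcal/mol to +0.7 kcal/mol: this step lies under the lower end of that span. A small median move, -0.1 kcal/mol: on a next step of this class computed alike allow for 0.8 kcal/mol around the barrier at B3LYP-D3(BJ)/def2-SVP with the median added: so near the sum came to the barrier at B3LYP-D3(BJ)/def2-TZVP in eight of ten or more of these steps. This step's own sum, 21.2 kcal/mol, misses its barrier at B3LYP-D3(BJ)/def2-TZVP by 0.7 kcal/mol: within the allowance.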